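`O=[C:3]([CH:5]=[N+:6]=[N-:7])[CH2:2]C1OCCO1>>[N:7]#[N:6].O=[C:3]=[CH:5][CH2:2]C1OCCO1`

`COC(=O)O[CH2:2][C:3](=O)[CH:5]=[N+:6]=[N-:7]>>COC(=O)O[CH2:2][CH:5]=[C:3]=O.[N:6]#[N:7]`

Read from left to right, both reactions drawn here are of one class: each is a Wolff rearrangement.

The 1,3-dioxolan-2-yl member and the methoxycarbonyloxy member share one reacting core: a diazoketone in which the carbonyl carbon C3 stands between the methylene carbon C2 and the diazo carbon C5, with C5 bearing one hydrogen and the nitrogen atoms N6 and N7. The same bonds change in both. C5-N6 breaks, N6-N7 rises from a double to a triple bond, and N6 and N7 leave as molecular nitrogen. C2-C3 breaks and C2-C5 forms, so the methylene carbon passes from C3 to C5 with its substituent attached. C3-C5, a single bond in each reactant, rises to a double bond, and C3, still bearing its oxygen, becomes the central carbon of a ketene, the second product.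

One group differs, and it stands on C2, the atom that gains one bond and loses another. In the 1,3-dioxolan-2-yl member, C2 is joined to the carbon between the two oxygen atoms of a saturated ring. That ring is five-membered. In the methoxycarbonyloxy member, C2 is joined to an oxygen atom of a carbonate, whose carbonyl carbon bears a methoxy group. Each group stays intact and remains on C2 in the ketene.

The kind of energy and the level stay the same throughout: electronic energy, at B3LYP-D3(BJ)/def2-SVP; either member's barrier starts from the reactant at its lowest located minimum; one set of geometries, from the gas phase, serves both media; gaps of 1.0 kcal/mol or less are left uncalled.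

In the gas phase the calculation gives 44.4 kcal/mol for the 1,3-dioxolan-2-yl member and 45.8 kcal/mol for the methoxycarbonyloxy member; the 1,3-dioxolan-2-yl member's is the lower by 1.4 kcal/mol.

The 1,3-dioxolan-2-yl member comes to a barrier of 44.2 kcal/mol in a conductor-like polarizable continuum model of toluene, the methoxycarbonyloxy member to one of 45.9 kcal/mol: the two lie 1.7 kcal/mol apart, and the 1,3-dioxolan-2-yl member has the lower barrier.

The change from the gas phase to the conductor-like model of toluene moves the 1,3-dioxolan-2-yl member's barrier by -0.2 kcal/mol and the methoxycarbonyloxy member's by +0.1 kcal/mol; taken as the methoxycarbonyloxy member's barrier less the 1,3-dioxolan-2-yl member's, the gap is +1.4 kcal/mol in the gas phase and +1.7 kcal/mol in the conductor-like model of toluene, a move of 0.3 kcal/mol.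

For the 65 pairs counted in this class, which 69 reactions make up, a barrier's move has a median size of 0.3 kcal/mol, a gap's move one of 0.2 kcal/mol, and eight of ten gaps move by no more than 0.3 kcal/mol; where the gap is called in the gas phase, in 24 pairs, the order holds in the conductor-like model of toluene in 23, turns in none and is too close to call in 1; this pair is among those counted.

As for a further pair of this class, the gap in the conductor-like model of toluene is estimated as the gap in the gas phase, plus or minus 0.3 kcal/mol in eight cases of ten; a single barrier moves further, though by less than twice as much: 0.3 kcal/mol in the median against 0.2 kcal/mol; the 0.3 kcal/mol comes from the spread of the gaps' moves and says nothing of the error of the continuum model.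

With 0.3 kcal/mol, the move of this pair's gap lies within the allowance of 0.3 kcal/mol; the pair's order holds: the 1,3-dioxolan-2-yl member has the lower barrier in the gas phase and in the conductor-like model of toluene.

How often such an estimate holds was counted on some computed cases of the class; for further cases it may hold less often.

Outside that comparison, on the same geometries, the more reliable ωB97M-V/def2-TZVP gives gas-phase barriers of 32.4 kcal/mol for the 1,3-dioxolan-2-yl member and 37.2 kcal/mol for the methoxycarbonyloxy member.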